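The ring of reacting atoms at the transition state has six atoms, and the reaction as drawn names them: `Fc1ccccc1[C:9]#[C:2][CH2:4][B:1]1OCCO1.[CH2:3]=[O:7]>>Fc1ccccc1[C:9](=[C:2]=[CH2:4])[CH2:3][O:7][B:1]1OCCO1`. Going round that ring, one meets B1, C4, C2, C9, C3 and O7. C9-C3 forms, B1-O7 forms and C4-B1 breaks. O7-C3 drops to a single bond, C2-C9 drops to a double bond, and C2-C4 rises to a double bond. C9 carries the fluorinated benzene ring. That benzene ring and the five-membered ring around boron stand alike on both sides of the arrow.

As drawn, from left to right, this step is a propargylboration of an aldehyde, in which the far end of the triple bond takes the carbonyl carbon over a ring of six.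

All of this is drawn, and a drawing carries no height. What has to be known before anyone quotes a barrier for this saddle point? Which kind of energy is meant? Counted from which zero? Any figure has to say what it is a figure of.

So a convention comes first: unless the sentence names something else, read every energy as electronic energy at ωB97M-V/def2-TZVP on geometries from B3LYP-D3(BJ)/def2-SVP in the gas phase and every barrier as measured from the separated molecules. The saddle point of this step carries a 2.7 kcal/mol barrier above the separated molecules, in electronic energy at ωB97M-V/def2-TZVP//B3LYP-D3(BJ)/def2-SVP in the gas phase.

Is that the whole answer? A bare electronic energy is only the opening entry, and zero-point energy is the next term to ask about. With it, the step has a 5.2 kcal/mol barrier above the separated molecules, in electronic energy with zero-point energy at ωB97M-V/def2-TZVP//B3LYP-D3(BJ)/def2-SVP in the gas phase. Enthalpy comes next, with a 3.4 kcal/mol barrier above the separated molecules, in enthalpy at ωB97M-V/def2-TZVP//B3LYP-D3(BJ)/def2-SVP in the gas phase.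

What about free energy? The harmonic treatment yields a 20.1 kcal/mol barrier above the separated molecules, in free energy (harmonic, 1 atm) at ωB97M-V/def2-TZVP//B3LYP-D3(BJ)/def2-SVP in the gas phase. The low modes need checking too, and the treatment after Grimme yields an 18.7 kcal/mol barrier above the separated molecules, in free energy (low modes after Grimme, 1 atm) at ωB97M-V/def2-TZVP//B3LYP-D3(BJ)/def2-SVP in the gas phase.

One choice is still open, the reference state. The standard state of a free energy for dissolved molecules is a fixed concentration of each species, taken in place of a fixed pressure. With that reference, the harmonic treatment comes to an 18.2 kcal/mol barrier above the separated molecules, in free energy (harmonic, 1 M) at ωB97M-V/def2-TZVP//B3LYP-D3(BJ)/def2-SVP in the gas phase. The treatment after Grimme comes to a 16.8 kcal/mol barrier above the separated molecules, in free energy (low modes after Grimme, 1 M) at ωB97M-V/def2-TZVP//B3LYP-D3(BJ)/def2-SVP in the gas phase.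

The zero deserves the same suspicion. Where else can the count begin? The saddle point also carries an 11.3 kcal/mol barrier above the complex of the two partners, in electronic energy at ωB97M-V/def2-TZVP//B3LYP-D3(BJ)/def2-SVP in the gas phase. The free energy after Grimme, from the same zero, gives a 15.0 kcal/mol barrier above the complex of the two partners, in free energy (low modes after Grimme, 1 atm) at ωB97M-V/def2-TZVP//B3LYP-D3(BJ)/def2-SVP in the gas phase.

Where does the step lead? The path ends with a reaction energy of -35.8 kcal/mol between the minima at the two ends of the path, in electronic energy at ωB97M-V/def2-TZVP//B3LYP-D3(BJ)/def2-SVP in the gas phase. The geometry level gives a reaction energy of -35.9 kcal/mol between the minima at the two ends of the path, in electronic energy at B3LYP-D3(BJ)/def2-SVP in the gas phase.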